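`CC(C)C[C:10]([C:5](C)=[O:4])=[C:6]=[O:1].[CH:9]#[CH:8]`

Take the bonds O4-C9 and C6-C8 and find them in the reaction as drawn: `CC(C)C[C:10]([C:5](C)=[O:4])=[C:6]=[O:1].[CH:9]#[CH:8]>>CC(C)C[c:10]1[c:5](C)[o:4][cH:9][cH:8][c:6]1=[O:1]`. As drawn, from left to right, this step is a [4+2] cycloaddition of an alpha-oxoketene with an alkyne to a 4H-pyran-4-one.

What do you have on the left? The alpha-oxoketene has a chain of double bonds running from C10 through C6 to O1. C10 also bears an isobutyl group and C5, the carbonyl carbon of an acetyl group whose oxygen is O4. Its partner is ethyne, with C9 and C8 joined by a triple bond and one hydrogen on each carbon.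

What is new on the right? O4-C9 forms and C6-C8 forms, and these two bonds close a six-membered ring of O4, C5, C10, C6, C8 and C9. Is any bond gone altogether? None is: what you see instead is a change of order. O4-C5 drops to a single bond, C10-C6 drops to a single bond, and C5-C10 rises to a double bond. C9-C8, a triple bond on the left, is a double bond on the right. In the product, you find the methyl group on C5, the isobutyl group on C10, and one hydrogen each on C8 and C9.

Reaction energies are differences between the separate, relaxed molecules of the two sides; the comparison is of electronic energies in the gas phase; one set of geometries, optimised at B3LYP-D3(BJ)/def2-SVP, serves both levels. For this step the calculation gives a reaction energy of -65.8 kcal/mol at B3LYP-D3(BJ)/def2-SVP and of -59.4 kcal/mol at ωB97M-V/def2-TZVP, a shift of +6.4 kcal/mol. Within the class, over 277 counted steps, the median shift is +6.0 kcal/mol and eight of ten fall between +4.5 kcal/mol and +7.2 kcal/mol; among those counted, this step lies inside that span. On a further step of the class, add 6.0 kcal/mol to its reaction energy at B3LYP-D3(BJ)/def2-SVP to estimate the one at ωB97M-V/def2-TZVP, with a margin of 1.5 kcal/mol, as far as that span reaches from the median; that margin is on the change of level alone. This step by the rule: -65.8 kcal/mol plus 6.0 kcal/mol comes to -59.8 kcal/mol, against -59.4 kcal/mol at ωB97M-V/def2-TZVP; 0.4 kcal/mol apart, inside the margin.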